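Drawn out, the two reactants share one skeleton. The amino member is `[H]/N=[CH:3]/[CH:2](C)[C:5](N)=O`, the hydroxy member `[H]/N=[CH:3]/[CH:2](C)[C:5](=O)O`. C3 is the imine carbon and carries H3. C2, next to it, bears a methyl group and the carbonyl carbon C5. The one thing that varies is the group on C5, an amino group or a hydroxy group, and C5 is itself a reacting atom.

Set against the products, C2-C5 breaks, C3-H3 breaks and C5-H3 forms. What is left of the skeleton is `C[CH:2]=[C:3]=N` in both members. The carbonyl fragment comes off as `N[CH:5]=O` or as `O=[CH:5]O`. At the saddle point the reacting atoms C2, C3, C5 and H3 form a ring of four.

What would one expect from the structures alone? The forecaster pictured H3 as arriving at C5 with hydride-like character. It reasoned that the amino group would push electron density into the carbonyl group to a greater degree than the hydroxy group would. The forecaster concluded that C5 of the hydroxy member should therefore take up the hydrogen more readily. It also thought that the amide carbon should be the better stabilised one in the reactant, so that giving up its bond to C2 would cost more. Both arguments were expected to point to the hydroxy member as the one with the lower barrier. The forecaster expected only a moderate gap, since it thought that the four-membered ring would dominate both saddle points.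

On the energies: what follows is electronic energy at B3LYP-D3/TZVP in the gas phase wherever nothing else is named, with each barrier counted from the reactant as the data set optimised it on its own. The energies are the RGD1 data set's own, at B3LYP-D3/TZVP; the set assigned each saddle point to its reaction with a trained classifier and reports no path followed from any of them at a DFT level; bond orders and charges are ours, at B3LYP-D3(BJ)/def2-SVP on the data set's geometries. The calculation finds that the barrier in electronic energy at B3LYP-D3/TZVP in the gas phase (above the reactant as the data set optimised it on its own) of the hydroxy member lies 6.9 kcal/mol below that of the amino member. On which member comes in below the other: the blind forecast that the hydroxy member would have the lower barrier holds: the barrier in electronic energy at B3LYP-D3/TZVP in the gas phase (above the reactant as the data set optimised it on its own) for the hydroxy member, 86.2 kcal/mol, is lower than that for the amino member, 93.1 kcal/mol. On the size of the difference: the blind forecast of 2.5 kcal/mol for the gap by which the hydroxy member would lie below the other, both barriers taken in electronic energy at B3LYP-D3/TZVP in the gas phase (above the reactant as the data set optimised it on its own), came out 4.4 kcal/mol too small.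

Now the two saddle points, with one convention: by bond order is meant the Wiberg bond order in the IAO basis, by charge the IAO charge, at B3LYP-D3(BJ)/def2-SVP on the data set's geometries. The varied group stands on C5. The bonds to ask about are those to C5. For the amino member the calculation finds that at the transition state of the amino member, C5-H3 is further along than C2-C5, and C3-H3 is further along than C2-C5 at the transition state of the amino member. For the hydroxy member, at the transition state of the hydroxy member, C2-C5 is less advanced than C5-H3, and C3-H3 is further along than C2-C5 at the transition state of the hydroxy member. Side by side, the two members are about the same in the share of its change in bond order that C5-H3 has made, the share of its change in bond order that C3-H3 has made, the share of its change in bond order that C2-C5 has made and the charge on C3, all at the transition state. According to the calculation, the transition state is central in both members.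

The charges on the reacting atoms come next. The amino member shows H3 with a charge of 0.00 e at the transition state of the amino member and C2 with a charge of -0.19 e. The hydroxy member shows H3 with a charge of -0.02 e at the transition state of the hydroxy member and C2 with a charge of -0.17 e. On the carbon that bears the varied group, the calculation gives this comparison: the charge on C5 at the transition state of the hydroxy member, 0.39 e, is more positive than that at the transition state of the amino member, 0.31 e.

Between the two sides of the step, the calculation finds that the reaction energy in electronic energy at B3LYP-D3/TZVP in the gas phase (between the molecules of the two sides, each as the data set optimised it on its own) for the amino member, 30.5 kcal/mol, is lower than that for the hydroxy member, 34.2 kcal/mol.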